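Put yourself in the forecaster's chair for a moment, and take stock of what it had to work with. The forecaster saw the structures, the bonds that change, the level and the medium. It saw no number of the calculation, neither an energy nor a distance. You can look at the same drawing: `C=[C:8]1[O:1][C:7](=O)[C@@:9]1(C)C(=O)C(F)(F)F>>C=[C:8]=[O:1].C[C:9](C(=O)C(F)(F)F)=[C:7]=O`. The step drawn here, read from left to right, is a [2+2] cycloreversion of a 4-alkylidene beta-lactone to two ketenes.

What can you read off that drawing? The lactone ring on the left has four atoms. Walk around it and you meet C8, O1, C7 and C9. C8 carries a methylene end outside the ring, C7 carries the carbonyl oxygen, and C9 carries a methyl group and a trifluoroacetyl group. Which bonds go? C9-C8 breaks and C7-O1 breaks. Meanwhile C9-C7 rises to a double bond and O1-C8 rises to a double bond. C8 and O1 leave with the methylene end as `C=C=O`, and C7 and C9 leave with their groups as `CC(=C=O)C(=O)C(F)(F)F`.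

How would someone reason from there with no computer at hand? The forecaster reasoned that the trifluoroacetyl group would stabilise negative charge building at C9 as C9-C8 stretched. That polarization should pull the barrier down, and the cleavage of the acyl carbon-oxygen bond should push it back up. The forecaster judged the height of the barrier from that balance. For the geometry, the forecaster expected C9-C8 to stretch further than C7-O1 because the groups on C9 should ease its heterolytic cleavage. Both bonds should be stretched at the saddle point, while the two fragments should still be short of linear cumulenes. The forecaster concluded that the transition state would stand in the middle of the path.

Now turn to the calculation, and begin with the kind of path you are dealing with. The path runs in one stage, and the saddle point on it has a single imaginary frequency of 611i cm-1.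

Next comes the question of height. For all the energies that you meet from here on, the level is ωB97M-V/def2-TZVP//B3LYP-D3(BJ)/def2-SVP in the gas phase and the energies are given in electronic energy, unless something else is named; a barrier is counted from the reactant at its lowest located minimum. So how high is the climb? On the geometries optimised at B3LYP-D3(BJ)/def2-SVP, the saddle point's and those of the minima on both sides, the barrier in electronic energy above the reactant at its lowest located minimum in the gas phase comes to 46.1 kcal/mol at B3LYP-D3(BJ)/def2-SVP, 50.9 kcal/mol at PBE0-D3(BJ)/def2-SVP, 47.9 kcal/mol at PBE0-D3(BJ)/def2-TZVP, 53.4 kcal/mol at ωB97X-D/def2-SVP and 49.0 kcal/mol at ωB97M-V/def2-TZVP. The blind forecast of 38.0 kcal/mol for the barrier in electronic energy above the reactant at its lowest located minimum at ωB97M-V/def2-TZVP//B3LYP-D3(BJ)/def2-SVP in the gas phase was 11.0 kcal/mol too low. And how do the two sides of the equation compare? Between them stands a 17.9 kcal/mol reaction energy in electronic energy between the separate, relaxed molecules of the two sides at ωB97M-V/def2-TZVP//B3LYP-D3(BJ)/def2-SVP in the gas phase.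

Let us go to the geometry, one breaking bond at a time. Take the carbon-carbon bond of the ring. The optimised structures have C9-C8 measuring 1.52 Å at the reactant end of the path and C9-C8 measuring 1.84 Å at the transition state. The forecast of 2.25 Å for C9-C8 was 0.41 Å too long. Then take the acyl carbon-oxygen bond, which starts with C7-O1 measuring 1.38 Å at the reactant end of the path and stands at the saddle point with C7-O1 measuring 2.20 Å at the transition state. The forecast of 2.05 Å for C7-O1 was 0.15 Å too short, which counts as a hit. But the guess that C9-C8 would stretch further than C7-O1 does not hold: C7-O1 is the more stretched bond.

Distances are one measure, and you will want a second one. For that second measure, charges are IAO charges and bond orders are Wiberg bond orders in the IAO basis, at B3LYP-D3(BJ)/def2-SVP. What do the two breaking bonds look like at the saddle point? The bond order of C9-C8 at the transition state, 0.51, is larger than that of C7-O1, 0.16. And the two ring bonds that stay? There the saddle point has a C9-C7 bond order of 1.18 at the transition state and an O1-C8 bond order of 1.51.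

What about the atoms that leave as the small ketene? The oxygen goes from O1 with a charge of -0.31 e at the reactant end of the path to O1 with a charge of -0.48 e at the transition state. Its carbon partner goes from C8 with a charge of 0.20 e at the reactant end of the path to C8 with a charge of 0.32 e at the transition state.

What does the motion over the saddle point look like? In that mode, C9-C8 makes up 56% of the stretching of the two breaking bonds in the imaginary mode, and C7-O1 makes up 44% of the stretching of the two breaking bonds in the imaginary mode.

That leaves one question: where on the path does the saddle point stand? Look at each breaking bond in turn. C9-C8 has made 47% of its change in bond order at the transition state, and C7-O1 has made 84% of its change in bond order. On average the two breaking bonds stand at 65% of their change in bond order, with a synchronicity of 0.72 at the transition state. The blind forecast that the transition state would be central does not hold: the saddle point is late.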